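Which bonds must I make and break in `Cc1ccc([C:7]#[N+:5][N-:9]/[CH:8]=[N:4]/C)cc1>>Cc1ccc(-[c:7]2[n:4](C)[cH:8][n:9][n:5]2)cc1`? I read the left side. C7 carries the methylphenyl group and a triple bond to N5. N5 bears a formal plus charge, and N9, bonded to it, bears a formal minus charge. N9 is joined to C8, which carries one hydrogen. C8 is double-bonded to N4, which carries the methyl group. Now the right side. C7-N4 forms. That is the one new bond as drawn. I find no bond broken: every link of the left side is still there on the right. The atoms C7, N5, N9, C8 and N4 lay in an open chain, and its two ends join. The ring of the product has five members. The formal charges are gone from the drawing. C7-N5, N9-C8 and C8-N4 stay in the ring, each drawn anew. As drawn, from left to right, this step is a ring closure of an N-imidoyl nitrile imine to a 4H-1,2,4-triazole.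

Now I fix my questions. How high is the climb to the saddle point? From which starting point do I count it? How far does the number move when I keep the geometries and swap the level? And how far when a continuum medium replaces the gas phase?

I need an energy now. The level is ωB97M-V/def2-TZVP//B3LYP-D3(BJ)/def2-SVP in the gas phase, the energies are given in electronic energy and a barrier is counted from the reactant at its lowest located minimum, unless something else is named. The ring closure faces a barrier that comes to 4.9 kcal/mol above the reactant at its lowest located minimum, in electronic energy at ωB97M-V/def2-TZVP//B3LYP-D3(BJ)/def2-SVP in the gas phase.

Now the starting point. The minimum at the reactant end of the path is a starting point of its own. Next I write down a barrier that comes to 5.0 kcal/mol above the minimum at the reactant end of the path, in electronic energy at ωB97M-V/def2-TZVP//B3LYP-D3(BJ)/def2-SVP in the gas phase.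

I hold the geometries still and change the level. The barrier in electronic energy above the reactant at its lowest located minimum in the gas phase, always with the saddle point and the minima on both sides as optimised at B3LYP-D3(BJ)/def2-SVP, comes to 6.1 kcal/mol at B3LYP-D3(BJ)/def2-SVP, 6.1 kcal/mol at B3LYP-D3(BJ)/def2-TZVP, 7.4 kcal/mol at M06-2X/def2-TZVP, 6.1 kcal/mol at ωB97X-D/def2-SVP and 4.9 kcal/mol at ωB97M-V/def2-TZVP. I take each shift against the geometry's own level in turn. The first check keeps the functional. From B3LYP-D3(BJ)/def2-SVP to B3LYP-D3(BJ)/def2-TZVP//B3LYP-D3(BJ)/def2-SVP the barrier, counted from the reactant at its lowest located minimum, moves by 0.0 kcal/mol: the two values count as about the same; both barriers are in electronic energy in the gas phase. A second check changes the functional and keeps the basis. From B3LYP-D3(BJ)/def2-SVP to ωB97X-D/def2-SVP//B3LYP-D3(BJ)/def2-SVP the barrier, counted from the reactant at its lowest located minimum, moves by 0.0 kcal/mol: the two values count as about the same; both barriers are in electronic energy in the gas phase. A third changes both. With B3LYP-D3(BJ)/def2-SVP as the reference, M06-2X/def2-TZVP//B3LYP-D3(BJ)/def2-SVP gives a barrier, counted from the reactant at its lowest located minimum, that is 1.3 kcal/mol higher, in electronic energy in the gas phase.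

Last come the continuum media, two models for each of two solvents. At B3LYP-D3(BJ)/def2-SVP, in electronic energy, a conductor-like polarizable continuum model of acetonitrile in place of the gas phase moves the barrier, counted from the reactant at its lowest located minimum, by 0.3 kcal/mol: the two values count as about the same. At B3LYP-D3(BJ)/def2-SVP, in electronic energy, the SMD (solvation model based on density) continuum model of acetonitrile in place of the gas phase moves the barrier, counted from the reactant at its lowest located minimum, by 0.4 kcal/mol: the two values count as about the same. Then the second solvent. At B3LYP-D3(BJ)/def2-SVP, in electronic energy, a conductor-like polarizable continuum model of toluene in place of the gas phase moves the barrier, counted from the reactant at its lowest located minimum, by 0.2 kcal/mol: the two values count as about the same. At B3LYP-D3(BJ)/def2-SVP, in electronic energy, the SMD (solvation model based on density) continuum model of toluene in place of the gas phase moves the barrier, counted from the reactant at its lowest located minimum, by 0.3 kcal/mol: the two values count as about the same.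

Where does the step lead? I note a reaction energy that comes to -51.7 kcal/mol between the minima at the two ends of the path, in electronic energy at B3LYP-D3(BJ)/def2-SVP in the gas phase. I end on a reaction energy that comes to -60.0 kcal/mol between the minima at the two ends of the path, in electronic energy at ωB97M-V/def2-TZVP//B3LYP-D3(BJ)/def2-SVP in the gas phase.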